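Study notes, one step. Groups on the reacting atoms first, straight off the drawing: `CC(C)(C)[N+:9](O)([O-:3])[CH3:4]>>CC(C)(C)[N:9](O)[O:3][CH3:4]` has a tert-butyl group and a hydroxyl group on N9, right beside the methyl carbon C4 and the oxygen O3. In this step a carbon-oxygen bond forms and a carbon-nitrogen bond breaks; the steps of its class, steps that start from one molecule, taken from a public data set and computed anew, all share this pattern of bonds between the same elements. Of a structure only the changing bonds, and which of them have an atom in common, decide on membership; 10 non-hydrogen atoms is the largest member's size. The starting molecule, `CC(C)(C)[N+:9]([CH3:4])([O-:3])O`, is overall neutral and carries two formal charges: N9 has four substituents and a formal positive charge, and O3 is a terminal oxygen with a formal negative charge, bonded to N9 alone. C4 is bonded to N9 and to three hydrogens. C4 and O3 both sit on N9, with no bond between them. The tert-butyl group is attached through its quaternary carbon, which carries three methyl groups of its own; those are distinct from C4, the one methyl group that takes part. The step carries C4 across from N9 to its neighbour O3: C4-N9 breaks and C4-O3 forms, in the same step. At the saddle point the reacting atoms C4, O3 and N9 form a ring of three atoms. The new bond in the product, `[CH3:4][O:3][N:9](O)C(C)(C)C`, is C4-O3: O3 now bears the methyl group alongside N9, N9 bears three substituents, and neither atom carries a formal charge. Electronic energies in the gas phase, barriers from the minimum at the reactant end of the path; both levels on geometries from B3LYP-D3(BJ)/def2-SVP. This step's barrier reads 67.1 kcal/mol at B3LYP-D3(BJ)/def2-SVP and 66.0 kcal/mol at ωB97M-V/def2-TZVP, a move by -1.1 kcal/mol. Its class, 145 steps computed alike, has a median of +0.6 kcal/mol for that change, with eight of ten from -2.4 kcal/mol to +2.8 kcal/mol: this step lies inside that span. The class moves by +0.6 kcal/mol in the median, by less than its allowance; on a single step the median may help or not; for a next step of this class computed alike, add the class's median to its barrier at B3LYP-D3(BJ)/def2-SVP and allow 3.0 kcal/mol either way for the barrier at ωB97M-V/def2-TZVP: the sum lay that near in eight of ten or more of the steps counted. Taken as it is, this step's barrier at B3LYP-D3(BJ)/def2-SVP misses the one at ωB97M-V/def2-TZVP by 1.1 kcal/mol; the class's median added gives a sum of 67.7 kcal/mol, 1.7 kcal/mol away: within the allowance; for this one step adding the median widens the miss. The 145 steps counted include this step.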